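Let us start with what is on the board. In `C/[N:4]=[N+:3](/C)[O-:2]` the formally positive N3 carries a methyl group and the formally negative O2, and N4, doubly bonded to N3, carries the other methyl group. In `[CH2:6]=[CH:8]C(=O)OC` the ester group sits on C8, and C6 is the bare methylene end. Two bonds form, N4-C8 and O2-C6. N4-N3 drops to a single bond, and C8-C6 drops to a single bond. What we get is `COC(=O)[C@H:8]1[CH2:6][O:2][N:3](C)[N:4]1C`, a five-membered ring of C8, N4, N3, O2 and C6, with the ester group on C8. At the transition state the reacting atoms form a ring of five atoms, and its shape is exo, with the ester carbonyl group s-cis to the C8-C6 double bond.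

How high is that saddle point? And when one of us quotes the barrier, which number is meant? What becomes of it as we change the kind of energy, the level and the medium?

Let us fix the convention: what follows is electronic energy at ωB97M-V/def2-TZVP on geometries from B3LYP-D3(BJ)/def2-SVP in the gas phase wherever nothing else is named, with each barrier counted from the separated molecules. On that footing the saddle point stands at a barrier of 25.0 kcal/mol in electronic energy above the separated molecules at ωB97M-V/def2-TZVP//B3LYP-D3(BJ)/def2-SVP in the gas phase.

Now we walk through the kinds of energy. Zero-point energy comes next, and the calculation gives a barrier of 26.5 kcal/mol in electronic energy with zero-point energy above the separated molecules at ωB97M-V/def2-TZVP//B3LYP-D3(BJ)/def2-SVP in the gas phase. For enthalpy we find a barrier of 25.7 kcal/mol in enthalpy above the separated molecules at ωB97M-V/def2-TZVP//B3LYP-D3(BJ)/def2-SVP in the gas phase. The free energy stands at a barrier of 39.8 kcal/mol in free energy (harmonic, 1 atm) above the separated molecules at ωB97M-V/def2-TZVP//B3LYP-D3(BJ)/def2-SVP in the gas phase.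

The treatment of low modes after Grimme places each vibration's entropy between that of a harmonic oscillator and that of a free rotor, closer to the rotor the softer the vibration, and it leaves zero-point energy and enthalpy harmonic. With it we have a barrier of 40.2 kcal/mol in free energy (low modes after Grimme, 1 atm) above the separated molecules at ωB97M-V/def2-TZVP//B3LYP-D3(BJ)/def2-SVP in the gas phase.

The standard state is the remaining choice among the kinds of energy. Here the calculation arrives at a barrier of 37.9 kcal/mol in free energy (harmonic, 1 M) above the separated molecules at ωB97M-V/def2-TZVP//B3LYP-D3(BJ)/def2-SVP in the gas phase, and at a barrier of 38.3 kcal/mol in free energy (low modes after Grimme, 1 M) above the separated molecules at ωB97M-V/def2-TZVP//B3LYP-D3(BJ)/def2-SVP in the gas phase.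

Now we keep the geometries and vary the level. On the geometries optimised at B3LYP-D3(BJ)/def2-SVP, the saddle point's and those of the minima on both sides, the barrier in electronic energy above the separated molecules in the gas phase comes to 19.9 kcal/mol at B3LYP-D3(BJ)/def2-SVP, 25.0 kcal/mol at B3LYP-D3(BJ)/def2-TZVP, 23.1 kcal/mol at ωB97X-D/def2-SVP and 25.0 kcal/mol at ωB97M-V/def2-TZVP. We can also write these as shifts. Set against B3LYP-D3(BJ)/def2-SVP, B3LYP-D3(BJ)/def2-TZVP//B3LYP-D3(BJ)/def2-SVP raises the barrier, counted from the separated molecules, by 5.1 kcal/mol, both in electronic energy in the gas phase. And for the other functional, set against B3LYP-D3(BJ)/def2-SVP, ωB97X-D/def2-SVP//B3LYP-D3(BJ)/def2-SVP raises the barrier, counted from the separated molecules, by 3.2 kcal/mol, both in electronic energy in the gas phase.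

What remains is the medium, with two continuum models for each of two solvents. Going from the gas phase to a conductor-like polarizable continuum model of acetonitrile at B3LYP-D3(BJ)/def2-SVP, in electronic energy, raises the barrier, counted from the separated molecules, by 1.9 kcal/mol, and going from the gas phase to the SMD (solvation model based on density) continuum model of acetonitrile at B3LYP-D3(BJ)/def2-SVP, in electronic energy, moves the barrier, counted from the separated molecules, by 1.0 kcal/mol, which counts as about the same. Going from the gas phase to a conductor-like polarizable continuum model of toluene at B3LYP-D3(BJ)/def2-SVP, in electronic energy, raises the barrier, counted from the separated molecules, by 1.1 kcal/mol, and going from the gas phase to the SMD (solvation model based on density) continuum model of toluene at B3LYP-D3(BJ)/def2-SVP, in electronic energy, moves the barrier, counted from the separated molecules, by 0.7 kcal/mol, which counts as about the same.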